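Question: what does the step `C=[C:2]([C:4](C)=[C:5]=N)[CH2:9]O>>[H]/N=[C:5](\[C:4](C)=[C:2]=C)[CH2:9]O` do to its bonds, how high is its barrier, and what does its transition state look like?

The forecaster could see the two structures, the list of bonds that change, the level and the medium, and it could see no number of the calculation. The reactant is `C=[C:2]([CH2:9]O)[C:4](C)=[C:5]=N`. Read along its chain, C9 carries the hydroxyl group and is bonded to C2. C2 bears a terminal methylene group by a double bond and is joined to C4 by a single bond. C4 carries a methyl group and is double-bonded to C5, and C5 is double-bonded to nitrogen. The product is `[H]/N=[C:5](/[CH2:9]O)[C:4](C)=[C:2]=C`. There C9 is bonded to C5, C5 is double-bonded to nitrogen, C4 is joined to C5 by a single bond, and C4, C2 and the methylene end form a row of two double bonds. So C9-C5 forms and C9-C2 breaks in the same step, C2-C4 rises to a double bond and C4-C5 drops to a single bond. C9 passes from C2 to C5 across C4, and the reacting atoms C9, C2, C4 and C5 form a ring of four atoms at the transition state.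

The forecaster reasoned that a shift of a saturated carbon through such a ring would be difficult. The forecaster argued that the migrating carbon could not keep good overlap with both ends. It judged C9-C2 to be an ordinary single bond with no special weakening. The forecaster thought that the central carbon of the ketenimine unit might soften the cost, and that the methyl and hydroxyl groups might stabilise partial charges. It still expected a costly shift because a carbon had to migrate through a four-membered geometry. The forecaster thought the exchange of bonds would be close to thermoneutral. It inferred from this a roughly symmetric arrangement at the top of the path. Both C9-C2 and C9-C5 should be clearly stretched there. C9-C5 should be slightly the longer of the two because C5 was expected to be the harder end to approach. The forecaster concluded that the transition state would be central.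

Now to the calculation, which describes the shift with a single imaginary frequency of 699i cm-1, and the path has a single stage. The level is ωB97M-V/def2-TZVP//B3LYP-D3(BJ)/def2-SVP in the gas phase and the energies are given in electronic energy, unless something else is named; a barrier is counted from the minimum at the reactant end of the path. The balance of the step is a reaction energy in electronic energy between the minima at the two ends of the path at ωB97M-V/def2-TZVP//B3LYP-D3(BJ)/def2-SVP in the gas phase that comes to -0.9 kcal/mol. How high is the climb? Keeping the structures of the saddle point and of the minima on both sides as B3LYP-D3(BJ)/def2-SVP gave them, the barrier in electronic energy above the minimum at the reactant end of the path in the gas phase is 79.7 kcal/mol at B3LYP-D3(BJ)/def2-SVP, 86.5 kcal/mol at M06-2X/def2-TZVP and 86.2 kcal/mol at ωB97M-V/def2-TZVP. The blind forecast of 44.0 kcal/mol for the barrier in electronic energy above the minimum at the reactant end of the path at ωB97M-V/def2-TZVP//B3LYP-D3(BJ)/def2-SVP in the gas phase lies 42.2 kcal/mol under the calculated value.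

Next comes the geometry. The optimised path starts from C9-C2 measuring 1.52 Å at the reactant end of the path and arrives at C9-C2 measuring 2.25 Å at the transition state. The forecast of 2.10 Å for C9-C2 is 0.15 Å shorter than the calculated value and counts as a hit. For the other bond the path ends with C9-C5 measuring 1.52 Å at the product end of the path and shows on the way C9-C5 measuring 2.22 Å at the transition state. The forecast of 2.18 Å for C9-C5 is 0.04 Å shorter than the calculated value and counts as a hit. In the motion itself, C9-C5 makes up 64% of the stretching of the two forming and breaking bonds in the imaginary mode, and C9-C2 makes up 36% of the stretching of the two forming and breaking bonds in the imaginary mode.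

Bond orders are Wiberg bond orders in the IAO basis and charges are IAO charges, at B3LYP-D3(BJ)/def2-SVP. At C9 the two bonds show a bond order of 0.36 for C9-C5 at the transition state and a bond order of 0.36 for C9-C2. Along the chain stand a bond order of 1.41 for C2-C4 and a bond order of 1.38 for C4-C5. Charge by charge, the calculation sets C9 with a charge of -0.03 e at the reactant end of the path beside C9 with a charge of -0.08 e at the transition state. The same comparison pairs C2 with a charge of 0.02 e at the reactant end of the path with C2 with a charge of 0.06 e at the transition state. It also pairs C5 with a charge of 0.20 e at the reactant end of the path with C5 with a charge of 0.18 e at the transition state. How far have the two bonds at C9 come? C9-C5 has covered 36% of the way to its product bond order, and C9-C2 has covered 64% of the way to its product bond order. C9-C2 is further along than C9-C5 at the transition state. On average the two forming and breaking bonds stand at 50% of their change in bond order at the transition state, with a synchronicity of 0.72 at the transition state. The blind forecast that the transition state would be central holds: this is a central transition state.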